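How high is the barrier of this step, and which number should I quote for it?

Start with the drawing: `C=C/[CH:5]=[N+:3](/C)[O-:4].C/[CH:1]=[CH:8]/C=O>>C=C[C@H:5]1[N:3](C)[O:4][C@H:8](C=O)[C@H:1]1C`. In the left-hand molecule, C5 carries a vinyl group and is double-bonded to N3, and N3 carries a methyl group and O4. In the other molecule, C1 and C8 are joined by a double bond; C1 carries a methyl group and C8 carries the formyl group. The step drawn here, read from left to right, is a 1,3-dipolar cycloaddition of a nitrone to an alkene. Two bonds form, C5-C1 and O4-C8. C5-N3 drops to a single bond, and so does C1-C8. The product holds a ring of five atoms: C5, N3, O4, C8 and C1. The saddle point we are asking about is the endo one, s-cis at the formyl group.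

Before any number, ask what someone holding only these structures would guess. The forecaster reasoned that the formyl group on C8 made the alkene a good partner for the nitrone. The vinyl group on C5 should stabilise the dipole somewhat. The methyl group on C1 would add some cost at that carbon. The forecaster concluded that the barrier would be that of a nitrone adding to an activated alkene with a substituent on its far carbon. For the overall energy, the forecaster reasoned that two new sigma bonds replacing a pi bond and the weak pi system of the dipole would make the step downhill. Lost conjugation in the vinyl and formyl groups and the cost of the new ring should temper that gain.

Now you need a reference, since a height means nothing until you say what it is counted from. Take this as the convention: unless the sentence names something else, read every energy as electronic energy at ωB97M-V/def2-TZVP on geometries from B3LYP-D3(BJ)/def2-SVP in the gas phase and every barrier as measured from the separated molecules. With that settled, your barrier is a barrier of 15.2 kcal/mol at ωB97M-V/def2-TZVP//B3LYP-D3(BJ)/def2-SVP in the gas phase, in electronic energy, above the separated molecules. The blind forecast of 13.0 kcal/mol for the barrier in electronic energy above the separated molecules at ωB97M-V/def2-TZVP//B3LYP-D3(BJ)/def2-SVP in the gas phase lies 2.2 kcal/mol under the calculated value.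

You also asked which number to quote, and the same saddle point carries others. Keep the geometries and vary the level of theory: one set of structures, the saddle point and the minima on both sides as optimised at B3LYP-D3(BJ)/def2-SVP, gives a barrier in electronic energy above the separated molecules in the gas phase of 9.6 kcal/mol at B3LYP-D3(BJ)/def2-SVP, 19.3 kcal/mol at B3LYP/6-31G(d), 15.0 kcal/mol at ωB97X-D/6-311+G(d,p) and 15.2 kcal/mol at ωB97M-V/def2-TZVP. You can also read those values as shifts away from the level that made the geometries. In electronic energy in the gas phase, the change from B3LYP-D3(BJ)/def2-SVP to B3LYP/6-31G(d)//B3LYP-D3(BJ)/def2-SVP raises the barrier, counted from the separated molecules, by 9.7 kcal/mol. Likewise, in electronic energy in the gas phase, the change from B3LYP-D3(BJ)/def2-SVP to ωB97X-D/6-311+G(d,p)//B3LYP-D3(BJ)/def2-SVP raises the barrier, counted from the separated molecules, by 5.4 kcal/mol.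

The medium comes last, with the level of the geometries kept. Going from the gas phase to a conductor-like polarizable continuum model of toluene at B3LYP-D3(BJ)/def2-SVP, in electronic energy, raises the barrier, counted from the separated molecules, by 2.4 kcal/mol, and going from the gas phase to the SMD (solvation model based on density) continuum model of toluene at B3LYP-D3(BJ)/def2-SVP, in electronic energy, raises the barrier, counted from the separated molecules, by 2.9 kcal/mol. For the other solvent, going from the gas phase to a conductor-like polarizable continuum model of acetonitrile at B3LYP-D3(BJ)/def2-SVP, in electronic energy, raises the barrier, counted from the separated molecules, by 4.5 kcal/mol, and going from the gas phase to the SMD (solvation model based on density) continuum model of acetonitrile at B3LYP-D3(BJ)/def2-SVP, in electronic energy, raises the barrier, counted from the separated molecules, by 4.2 kcal/mol.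

Now, where does the step lead? The path closes with a reaction energy of -16.2 kcal/mol at ωB97M-V/def2-TZVP//B3LYP-D3(BJ)/def2-SVP in the gas phase, in electronic energy, between the minima at the two ends of the path. The same minima carry a reaction energy of -5.7 kcal/mol at B3LYP-D3(BJ)/def2-SVP in the gas phase, in electronic energy, between the minima at the two ends of the path. The whole step comes to a reaction energy of -24.9 kcal/mol at ωB97M-V/def2-TZVP//B3LYP-D3(BJ)/def2-SVP in the gas phase, in electronic energy, between the separate, relaxed molecules of the two sides. The blind forecast of -30.0 kcal/mol for the reaction energy in electronic energy between the separate, relaxed molecules of the two sides at ωB97M-V/def2-TZVP//B3LYP-D3(BJ)/def2-SVP in the gas phase lies 5.1 kcal/mol under the calculated value.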